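`CC(C)(C)[NH:6]/[N:7]=[CH:1]\[CH2:3]C`

The ring in which the bonds change has five atoms at the saddle point, C3, H6, N6, N7 and C1, all of them but the hydrogen labelled in the reaction `CC(C)(C)[NH:6]/[N:7]=[CH:1]\[CH2:3]C>>CC(C)(C)[N:6]=[N+:7]=[CH-:1].C[CH3:3]`. What changes in this step is this: a carbon-hydrogen bond forms, a carbon-carbon bond breaks, a hydrogen-nitrogen bond breaks and a nitrogen-nitrogen single bond becomes a double bond; the class of this step holds steps that start from one molecule, taken from a public data set and computed anew, that share one pattern of such changes with it. Membership goes by the changing bonds and by which of them share an atom, not by what else the molecule bears; the largest member has 10 non-hydrogen atoms. The reactant, `C[CH2:3]/[CH:1]=[N:7]\[NH:6]C(C)(C)C`, is a hydrazone and carries no formal charge. N6 bears a tert-butyl group and the hydrogen H6, and a single bond joins it to N7. A double bond joins N7 to C1, which bears one hydrogen and the methylene carbon C3. C3 bears a methyl group, and the double bond is drawn with C3 and N6 on the same side. Two bonds break in this step, C3-C1 and N6-H6, and one forms, C3-H6, while N6-N7 rises to a double bond. One molecule splits into two. The first is ethane, `C[CH3:3]`, whose new bond is C3-H6. The second is `[CH-:1]=[N+:7]=[N:6]C(C)(C)C`, a chain of three heavy atoms joined by two double bonds: N6 at one end bears the tert-butyl group and no hydrogen, N7 in the middle has a formal positive charge, and C1 at the other end bears one hydrogen and a formal negative charge. In this class one molecule passes through the saddle point; level, geometries and harmonic frequencies: B3LYP-D3(BJ)/def2-SVP; an ideal gas, 298.15 K, 1 atm; barriers count from the minimum at the reactant end of the path. A Gibbs free energy of activation adds to the electronic barrier the changes in zero-point energy, thermal enthalpy and, times minus the temperature, entropy. In free energy the barrier of this step reads 75.9 kcal/mol, in electronic energy 82.4 kcal/mol: they differ by the correction, -6.5 kcal/mol. -1.0 kcal/mol is the entropy term by itself: translation and nearly all rotation of the single molecule carry through to the saddle point unchanged. Four in five of 51 counted steps of the class show a correction from -6.5 kcal/mol to -4.6 kcal/mol, median -5.5 kcal/mol; this step's correction lies at the lower end of that range. On a further step of the class take 5.5 kcal/mol off the electronic barrier and keep a margin of 1.0 kcal/mol: that held in at least four of five counted steps. Here: 76.9 kcal/mol with the median correction, 75.9 kcal/mol by the calculation: 1.0 kcal/mol apart, inside the margin.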